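On the board we have `C[C:12]1(C)NC(N)[C:3]1=O.[OH2:11]>>C[CH:12](C)NC(N)[C:3](=O)[OH:11]` as the first reaction and `C[N:4]=[CH2:8].C=[CH:2][N:6](N)O>>C=[CH:2][N:4](C)[CH2:8][N:6](N)O` as the second reaction. Which barrier stands higher in electronic energy, that of water opening the four-membered ring ketone or that of the imine taking the vinyl group from a nitrogen, and how do the two stand against each other in free energy?

Let us begin with the ketone and walk round its ring. We count four ring atoms: three carbons and one nitrogen. C12 is the ring carbon with two methyl groups on it. Its neighbours in the ring are the nitrogen on one side and C3 on the other. C3 is the carbonyl carbon, double-bonded to its oxygen. Going on from C3 we reach the fourth ring atom, a carbon that bears an amino group and is also bonded to the ring nitrogen. That carbon therefore has two nitrogens on it. The ring nitrogen bears a hydrogen of its own, and none of its bonds changes in the drawing.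

Water comes in with O11, the atom marked on it, and H11, a hydrogen on that oxygen. Now we go through what changes. O11-H11 breaks, and water comes apart at that bond. C12-C3 breaks, and the ring is open. C3-O11 forms, and the carbonyl carbon gains a hydroxy group. C12-H11 forms, and C12 gains a hydrogen that it lacked at the start. Two bonds form and two break.

What stands on the right is an open chain. C3 has become the carbon of a carboxylic acid, with its double-bonded oxygen and with O11 in the hydroxy group. C12 bears two methyl groups, the former H11 and the nitrogen, which makes an isopropyl group on that nitrogen. The carbon with the amino group sits between this nitrogen and the acid carbon. Every atom of the left side reappears on the right, and the change lies in how they are joined.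

We turn to the imine. It has a methyl group on N4 and a double bond from N4 to the methylene carbon C8. Across from it stands N6, a nitrogen with three things on it: an amino group, a hydroxy group and a vinyl group. C2 is the inner carbon of that vinyl group, the one bonded to N6.

Again we go through the changes. C8-N6 forms, and the imine carbon is tied to the nitrogen with the amino and hydroxy groups. N4-C2 forms, and the vinyl group stands on the imine nitrogen. N6-C2 breaks, and the vinyl group is off its old nitrogen. C8-N4 drops to a single bond. Two bonds form, one breaks, and one goes from double to single.

On the right, N4 is an amine nitrogen with three carbons on it: the methyl carbon, C2 of the vinyl group, and C8. C8 is a methylene bridge between N4 and N6. N6 keeps its amino and hydroxy groups. The double bond of the vinyl group is drawn the same on both sides.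

Now the two drawings side by side. In each reaction the reacting atoms form a ring of four atoms at the transition state. Each product has a carbon with two nitrogens on it; in the first reaction that carbon is there from the start, and in the second reaction it is new. The bond that breaks between heavy atoms joins two carbons in the first reaction, and a carbon and a nitrogen in the second reaction. The first reaction starts from a ring and ends in a chain, while the second reaction shows no ring in any drawn molecule. Looking down the marked atoms of both drawings, in the first reaction a hydrogen is among the atoms whose bonds form or break, in the second reaction none is; both start from two molecules and end as one; the two are paired because their electronic barriers lie within 5.0 kcal/mol, their heavy atoms within three, they share no molecule and are not of one class.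

The level is ωB97M-V/def2-TZVP on geometries from B3LYP-D3(BJ)/def2-SVP in the gas phase throughout; each barrier is counted from the separated molecules. Zero-point and thermal terms come from a frequency calculation at B3LYP-D3(BJ)/def2-SVP, at 298.15 K.

The first reaction's barrier in kcal/mol: electronic energy 54.5; with zero-point energy 54.6; enthalpy 52.9; free energy (harmonic, 1 atm) 65.0; free energy (low modes after Grimme, 1 M) 63.1.

For the second reaction, in kcal/mol: 51.3 in electronic energy, 52.7 with zero-point energy, 51.6 as an enthalpy, 65.5 as a free energy (harmonic, 1 atm), 63.7 as a free energy (low modes after Grimme, 1 M).

At 298.15 K a move of the standard state from 1 atm to 1 M takes 1.9 kcal/mol (RT ln 24.46) off both free-energy barriers: two molecules become one saddle point in each reaction. Apart from the standard state, the last step moves the first reaction's barrier by 0.0 and the second's by +0.1 kcal/mol: the low modes' treatment after Grimme.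

In electronic energy the first reaction's barrier is the higher by 3.2 kcal/mol; in free energy (low modes after Grimme, 1 M) the two lie within 1.0 kcal/mol of each other: the gap has closed to within that mark. Zero-point energy changes the first reaction's barrier less the second's by -1.3, the step to enthalpy by -0.6, the step to free energy by -1.8 and the last step by -0.1 kcal/mol: -3.8 kcal/mol in all, from +3.2 kcal/mol in electronic energy to -0.6 kcal/mol in free energy (low modes after Grimme, 1 M); a plus raises the first reaction's barrier against the second's. The largest of the four parts is that of the step to free energy; in 42 of every 100 pairs of this kind (a hydrogen at the changing bonds in one reaction alone; both from two molecules to one) chosen as this one is, computed alike, in which one step leads at all, the same step leads. From enthalpy to free energy (harmonic, 1 atm) the second reaction's barrier shifts by +13.9 and the first reaction's by +12.1 kcal/mol; 1.8 kcal/mol lies between the two steps, and the higher one is the second reaction's. The first reaction: translation +10.2, rotation +2.9, vibrations -1.0 kcal/mol: together the step of +12.1 kcal/mol from enthalpy to free energy (harmonic, 1 atm). The second reaction's step from enthalpy to free energy (harmonic, 1 atm), +13.9 kcal/mol, by its parts: +10.7 from translation, +5.6 from rotation, -2.4 kcal/mol from vibrations. The gap between the two steps comes from the motion of whole molecules (translation and rotation), 3.2 kcal/mol; 1.4 kcal/mol of it is taken back by the vibrations; the larger of the two differences comes from the motion of whole molecules in 82 of 100 pairs of this kind in which this step leads. As in 67 of 100 pairs of this kind, the reaction with a hydrogen among the atoms whose bonds form or break has the lower zero-point step; this share is counted over all pairs of the kind, and asks only which zero-point step is the lower.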